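Task: follow the reaction `COC[NH+:5](COC)[BH3-:1].[CH2:3]=[O:7]>>COC[N:5](COC)[BH2:1].[CH3:3][OH:7]` from the reactant end to the product end and describe what the calculation finds along the way.

The structures come first. N5 is bonded to two methoxymethyl groups, to H5 and to B1, and it bears a formal positive charge as drawn. B1 is bonded to N5, to H1 and to two further hydrogens, and it bears a formal negative charge. The other reactant is formaldehyde: C3 carries two hydrogens and is joined to O7 by a double bond. On the right stand `[BH2:1][N:5](COC)COC`, in which N5 is bonded to B1 and keeps both methoxymethyl groups, and methanol, `[CH3:3][OH:7]`, in which the former H1 is bonded to C3 and the former H5 to O7. Both formal charges are absent on the right.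

The step drawn here, read from left to right, is a transfer of two hydrogens from an amine borane to a carbonyl group.

Two bonds form, H5-O7 and H1-C3. Two bonds break, H5-N5 and B1-H1. C3-O7 drops to a single bond. H5 moves from N5 to O7 and H1 moves from B1 to C3, so each hydrogen ends on a different atom of the carbonyl group.

Two conventions govern what comes next. The level is B3LYP-D3(BJ)/def2-SVP in the gas phase and the energies are given in electronic energy, unless something else is named; a barrier is counted from the complex of the two partners. The bond orders are of Wiberg's kind, in the IAO basis.

Where on the path does the transition state lie? The transition state lies at 44% of the stretch of the path in which the bonds change, and judged by how far the bond changes have come, the transition state is early.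

How high is that saddle point? The step has a barrier in electronic energy above the complex of the two partners at B3LYP-D3(BJ)/def2-SVP in the gas phase that comes to 4.8 kcal/mol. Beside it stands a barrier in electronic energy above the complex of the two partners at ωB97M-V/def2-TZVP//B3LYP-D3(BJ)/def2-SVP in the gas phase that comes to 10.4 kcal/mol.

How far have the bonds at H1 come at the transition state, set against those at H5? At the transition state, B1-H1 is further along than H5-N5, and H1-C3 is further along than H5-O7 at the transition state.

And how do the two bonds at H1 compare with each other? At the transition state, B1-H1 and H1-C3 are about equally far along.

Do the bonds change together or one after the other? Along the path the bonds change in one stage. Turning to H1, B1-H1 is half changed at 45% of the stretch of the path in which the bonds change, and H1-C3 is half changed at 46% of that stretch. For H5, H5-N5 is half changed at 54% of that stretch, and H5-O7 is half changed at 52% of that stretch.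

The atoms to look at now are H5 and H1. 50% into the stretch of the path in which the bonds change, the electronic energy at B3LYP-D3(BJ)/def2-SVP in the gas phase stands at 4.2 kcal/mol above the complex of the two partners; H5-O7 is 1.33 Å long (bond order 0.34), H1-C3 is 1.27 Å long (0.57), H5-N5 is 1.19 Å long (0.54), B1-H1 is 1.45 Å long (0.38).

Next the eye goes to O7 and C3. 98% into that stretch the energy stands at -15.2 kcal/mol; H5-O7 is 0.98 Å long (bond order 0.78), H1-C3 is 1.11 Å long (0.90), H5-N5 is 1.83 Å long (0.09), B1-H1 is 1.98 Å long (0.06).

The point at 98% of that stretch is not the path's end: its energy stands 15.6 kcal/mol above the minimum at the product end of the path. The calculation gives a -30.8 kcal/mol reaction energy in electronic energy between the minima at the two ends of the path at B3LYP-D3(BJ)/def2-SVP in the gas phase.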